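`Oc1n[c:3]([NH2:6])[n:7][nH]1`

A: C3 carries an amino group through N6, and its ring neighbour N7 bears no hydrogen. On its other side N7 is joined to a ring nitrogen that does bear one. The hydroxyl group sits on the other ring carbon. The ring has five members, three nitrogens and two carbons. The reaction as drawn is `Oc1n[c:3]([NH2:6])[n:7][nH]1>>O[c+]1[n-][c+:3]([NH-:6])[nH:7][nH]1`.

B: What differs between the two sides?

A: H6. It stands on N6 at the left and on N7 at the right, so N6-H6 breaks and N7-H6 forms. The right side is drawn with formal charges: a minus on N6, a plus on C3, and a further such pair on the ring nitrogen between the two carbons and on the hydroxyl carbon.

B: And what stays in place as drawn?

A: The hydroxyl group and the hydrogen on the ring nitrogen next to N7 appear on both sides. The ring keeps its five atoms.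

B: N6 and N7 both hang on C3, then. What shape do the reacting atoms take?

A: At the transition state they form a ring of four atoms: H6, N6, C3 and N7.

B: What would one have foreseen from the drawing alone, on the cost of this shift?

A: The forecaster reasoned that the hydrogen would have to cross a bent arrangement with no second molecule to relay it. Such a direct shift should be costly.

B: And the place of the transition state on the path?

A: The forecaster argued that the amino form would give up part of the conjugation of its nitrogen lone pair with the ring. The step should then be uphill, and its transition state should resemble the product. It was expected to sit late on the path.

B: What of the two bonds to H6?

A: The forecaster pictured the hydrogen sliding across with both nitrogen-hydrogen distances changing in concert. No intermediate should appear, and the path should run in one smooth stage through a single transition state.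

B: Then let us walk the path. What do the numbers refer to?

A: What follows is electronic energy at B3LYP-D3(BJ)/def2-SVP in the gas phase wherever nothing else is named, with each barrier counted from the minimum at the reactant end of the path. By bond order is meant the Wiberg bond order in the IAO basis. I propose to follow H6 and to read N6-H6 and N7-H6 at each stop, by distance and by bond order.

B: Where do those two bonds stand near the start of the stretch in which the bonds change?

A: 8% into the stretch of the path in which the bonds change, the electronic energy at B3LYP-D3(BJ)/def2-SVP in the gas phase stands at 27.3 kcal/mol above the minimum at the reactant end of the path; N7-H6 is 1.80 Å long (bond order 0.06), N6-H6 is 1.04 Å long (0.83).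

B: Now the crest. Where does the transition state lie?

A: The transition state lies at 54% of the stretch of the path in which the bonds change. The blind forecast that the transition state would be late does not hold: judged by how far the bond changes have come, the transition state is central.

B: How do the distances to H6 look there?

A: 54% into the stretch of the path in which the bonds change, the electronic energy at B3LYP-D3(BJ)/def2-SVP in the gas phase stands at 63.8 kcal/mol above the minimum at the reactant end of the path; N7-H6 is 1.30 Å long (bond order 0.47), N6-H6 is 1.45 Å long (0.38). The climb comes out as a barrier of 63.8 kcal/mol in electronic energy above the minimum at the reactant end of the path at B3LYP-D3(BJ)/def2-SVP in the gas phase. Beside it stands a barrier of 65.9 kcal/mol in electronic energy above the minimum at the reactant end of the path at ωB97M-V/def2-TZVP//B3LYP-D3(BJ)/def2-SVP in the gas phase. On the height, the blind forecast of 45.0 kcal/mol for the barrier in electronic energy above the minimum at the reactant end of the path at B3LYP-D3(BJ)/def2-SVP in the gas phase was 18.8 kcal/mol too low.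

B: Do the two bonds move as a pair, or one after the other?

A: Take the breaking bond and then the forming one. N6-H6 is half changed at 49% of the stretch of the path in which the bonds change, and N7-H6 is half changed at 52% of that stretch. As for the sequence, the blind forecast that the two bonds would change together along the path holds: along the path N6-H6 and N7-H6 change together. The forecast that the path would run in one stage holds: the path has a single stage.

B: Look next at the last point of that stretch. Where does H6 stand there?

A: 100% into the stretch of the path in which the bonds change, the electronic energy at B3LYP-D3(BJ)/def2-SVP in the gas phase stands at 38.1 kcal/mol above the minimum at the reactant end of the path; N7-H6 is 1.04 Å long (bond order 0.84), N6-H6 is 1.97 Å long (0.04). At 100% of that stretch the path is not yet at its end: the energy there lies 19.9 kcal/mol above the minimum at the product end of the path. The calculation gives an 18.2 kcal/mol reaction energy in electronic energy between the minima at the two ends of the path at B3LYP-D3(BJ)/def2-SVP in the gas phase.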